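Before anything else, ask what sits on the reacting atoms in `C[C:2]([O:8][C@H:4](c1ccco1)[CH:1]=[CH2:9])=[NH:3]>>C[C:2](=[O:8])[NH:3][CH2:9]/[CH:1]=[CH:4]/c1ccco1`. C2 carries a methyl group, the imine nitrogen N3 and the oxygen O8. O8 joins C2 to C4, which also bears a furan ring and the vinyl group C1-C9. C9 is the methylene end of that vinyl group.

As drawn, from left to right, this step is a [3,3]-sigmatropic rearrangement of an allylic imidate to an amide (the Overman type).

What has to change? N3-C9 forms and O8-C4 breaks; C2-O8 rises to a double bond, N3-C2 drops to a single bond, C4-C1 rises to a double bond and C1-C9 drops to a single bond.

What could one anticipate from the drawing alone? One would expect the conversion of the carbon-nitrogen double bond into a carbonyl to be the main driving force. The forecaster reasoned that conjugation of the shifted double bond with the furan ring should add to it. It expected a clearly exothermic step. The forecaster pictured a transition state with partial charge separation. It expected cationic character on C4 and some negative charge on N3. The forecaster reasoned that the furan ring should stabilise that positive charge and lower the barrier. It assumed that the gas phase would offer no solvent to stabilise the charge separation.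

Any number needs its terms fixed first. The setting, unless another is named: electronic energy, ωB97M-V/def2-TZVP//B3LYP-D3(BJ)/def2-SVP, the gas phase, with a barrier measured from the reactant at its lowest located minimum. In the calculation, the reacting atoms at the saddle point form a ring of six atoms, in the chair shape.

How high is the climb? The calculation finds a barrier of 37.6 kcal/mol above the reactant at its lowest located minimum, in electronic energy at ωB97M-V/def2-TZVP//B3LYP-D3(BJ)/def2-SVP in the gas phase. The blind forecast of 26.0 kcal/mol for the barrier in electronic energy above the reactant at its lowest located minimum at ωB97M-V/def2-TZVP//B3LYP-D3(BJ)/def2-SVP in the gas phase lies 11.6 kcal/mol under the calculated value.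

Is that bare figure the one to quote? With zero-point energy the count is a barrier of 36.1 kcal/mol above the reactant at its lowest located minimum, in electronic energy with zero-point energy at ωB97M-V/def2-TZVP//B3LYP-D3(BJ)/def2-SVP in the gas phase. The enthalpy of activation is the heat content of the saddle point minus that of the reactant, with vibrational and thermal terms included. In enthalpy the saddle point stands at a barrier of 35.8 kcal/mol above the reactant at its lowest located minimum, in enthalpy at ωB97M-V/def2-TZVP//B3LYP-D3(BJ)/def2-SVP in the gas phase. What does free energy say? Its harmonic form gives a barrier of 36.9 kcal/mol above the reactant at its lowest located minimum, in free energy (harmonic, 1 atm) at ωB97M-V/def2-TZVP//B3LYP-D3(BJ)/def2-SVP in the gas phase. With the low modes treated after Grimme, the figure is a barrier of 36.5 kcal/mol above the reactant at its lowest located minimum, in free energy (low modes after Grimme, 1 atm) at ωB97M-V/def2-TZVP//B3LYP-D3(BJ)/def2-SVP in the gas phase. The other standard state gives a barrier of 36.5 kcal/mol above the reactant at its lowest located minimum, in free energy (low modes after Grimme, 1 M) at ωB97M-V/def2-TZVP//B3LYP-D3(BJ)/def2-SVP in the gas phase.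

From where is the count made? A second starting point is the minimum at the reactant end of the path, and from it the calculation has a barrier of 37.6 kcal/mol above the minimum at the reactant end of the path, in electronic energy at ωB97M-V/def2-TZVP//B3LYP-D3(BJ)/def2-SVP in the gas phase.

Where does the step lead?

The path shows a reaction energy of -25.4 kcal/mol between the minima at the two ends of the path, in electronic energy at B3LYP-D3(BJ)/def2-SVP in the gas phase. The same path has a reaction energy of -20.1 kcal/mol between the minima at the two ends of the path, in electronic energy at ωB97M-V/def2-TZVP//B3LYP-D3(BJ)/def2-SVP in the gas phase. The step ends with a reaction energy of -21.5 kcal/mol between the reactant and the product, each at its lowest located minimum, in electronic energy at ωB97M-V/def2-TZVP//B3LYP-D3(BJ)/def2-SVP in the gas phase. The blind forecast of -20.0 kcal/mol for the reaction energy in electronic energy between the reactant and the product, each at its lowest located minimum at ωB97M-V/def2-TZVP//B3LYP-D3(BJ)/def2-SVP in the gas phase lies 1.5 kcal/mol over the calculated value and counts as a hit.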